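`CC(=O)[N-:2][N+:4](C)=[CH2:5].Cl[C:6]#[CH:1]>>CC(=O)[N:2]1[N:4](C)[CH2:5][CH:1]=[C:6]1Cl`

`CC(=O)[N-:2][N+:4](C)=[CH2:5].C[C:6]#[CH:1]>>CC(=O)[N:2]1[N:4](C)[CH2:5][CH:1]=[C:6]1C`

Taken from left to right as drawn, each of the two reactions is a 1,3-dipolar cycloaddition of an azomethine imine to an alkyne.

Both members start from the same left-hand molecule, the azomethine imine `[CH2:5]=[N+:4](C)[N-:2]C(C)=O`. Its N2 carries an acetyl group and the formal minus charge, and its N4 carries a methyl group and the formal plus charge and is doubly bonded to the methylene carbon C5. The second molecule on the left is a terminal alkyne: C1 carries the hydrogen, and C6 is joined to it by the triple bond. On the right of each reaction stands one neutral molecule, a five-membered ring. The right-hand side has two bonds that the left-hand side lacks: C5-C1 forms, and N2-C6 forms. C5-N4 drops to a single bond, C1-C6 drops to a double bond, and the formal charges on N2 and N4 are gone. The one group that is changed stands on C6: a chlorine atom in the chloro member, a methyl group in the methyl member. On both sides it sits directly on an atom whose bonds change: on the left on the alkyne carbon, on the right on the ring carbon between N2 and C1.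

The same structures, those optimised in the gas phase, are used in both media; a difference of 1.0 kcal/mol or less is too close to call; above that, the lower reaction energy is the more negative or less positive one; what is compared throughout is the electronic reaction energy at B3LYP-D3(BJ)/def2-SVP; a reaction energy is, for both members, the difference between the separate, relaxed molecules of the two sides, left-hand side subtracted from right-hand side.

For the reaction energy in the gas phase the calculation returns -64.1 kcal/mol for the chloro member and -64.1 kcal/mol for the methyl member, one and the same value to the tenth: no lower member is named.

The chloro member's reaction energy in a conductor-like polarizable continuum model of toluene amounts to -62.3 kcal/mol, the methyl member's to -61.0 kcal/mol, so that the chloro member lies 1.3 kcal/mol lower.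

The methyl member's reaction energy less the chloro member's equals the energy of an exchange on paper, in which the methyl member's reaction runs forwards and the chloro member's backwards.

From the gas phase to the conductor-like model of toluene, +1.8 kcal/mol is the shift of the chloro member's reaction energy and +3.1 kcal/mol that of the methyl member's; with its sign, the difference is 0.0 kcal/mol before and +1.3 kcal/mol after the change, 1.3 kcal/mol apart.

The count for this class covers 79 pairs built from 92 reactions: a pair's difference changes by a median of 0.4 kcal/mol, against 2.9 kcal/mol for a reaction energy alone, both as sizes; in eight pairs out of ten the change is 1.0 kcal/mol or less; a lower member is named in the gas phase in 55 pairs; in the conductor-like model of toluene that member stays lower in 54, gives way in none, and the call is too close in 1; the pairs counted for the class include this pair.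

For a pair of the class that was not counted, the difference in the gas phase serves as the estimate in the conductor-like model of toluene, to within 1.0 kcal/mol eight times out of ten; in 54 of the 55 ranked pairs the lower member stays the same; for a single reaction energy the median shift is 2.9 kcal/mol: at least twice a difference's 0.4 kcal/mol; the accuracy of the continuum model is not what these counts test.

In this pair the difference changes by 1.3 kcal/mol, outside the rule's 1.0 kcal/mol; and a ranking is possible in the conductor-like model of toluene (the chloro member lower) but not in the gas phase.

How often such an estimate holds was counted on some computed cases of the class; for further cases it may hold less often.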